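Read as drawn, the reactant `C=C([C:3](O)=[O:7])[CH:9]=[C:1](N)[NH2:2]` is a chain of conjugated carbons with functional groups at both ends. C1 carries two amino groups, one of which is N2 with the hydrogen H2, and C1 is joined by a double bond to C9. C9 is bonded to a carbon that bears a terminal methylene group and also the carboxylic acid carbon C3, whose carbonyl oxygen is O7. In the product `[H]/[N:2]=[C:1](\N)[CH:9]1C(=C)[C:3]1(O)[OH:7]` C9, C3 and the methylene-bearing carbon make up a three-membered ring, C3 carries two hydroxyl groups, and N2 is an imine nitrogen. Three changes can be read from the drawings directly: C3-C9 forms, O7-H2 forms, and N2-H2 breaks. In addition C1-C9 drops to a single bond, C1-N2 rises to a double bond, and C3-O7 drops to a single bond. The reacting atoms N2, C1, C9, C3, O7 and H2 make up a ring of six.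

From the structures alone, the forecaster reasoned that the two nitrogens on C1 push electron density onto C9, and that C9 would therefore attack the acid carbon C3. The forecaster thought that O7 would take on negative charge during the closure and that the nitrogens would take on positive charge. It reasoned that H2 would move decisively only once that charge had built up, so that C3-C9 would change before N2-H2. The forecaster pictured the path as two stages over one saddle point, with ring closure expected first and the hydrogen shift expected afterwards. The product was expected to lie above the reactant, since the forecaster argued that conjugation and the carbonyl group are given up for a small ring. The transition state should then come late. The forecaster judged that the same costs would make the barrier high.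

Two conventions are needed for what the calculation gives along the path: the level is B3LYP-D3(BJ)/def2-SVP in the gas phase and the energies are given in electronic energy, unless something else is named; a barrier is counted from the minimum at the reactant end of the path. Further, the bond orders are of Wiberg's kind, in the IAO basis and the charges are IAO charges.

What to look at in the opening part of the stretch is the gap between the two carbons and the position of H2 between its nitrogen and the oxygen: at 25% of the stretch of the path in which the bonds change the electronic energy at B3LYP-D3(BJ)/def2-SVP in the gas phase is 26.9 kcal/mol above the minimum at the reactant end of the path, with C3-C9 at 2.11 Å (bond order 0.17), O7-H2 at 1.58 Å (0.13), N2-H2 at 1.04 Å (0.77). The next thing to look at is where H2 stands once the top of the profile is passed, and what has become of the carbon-carbon contact there: at 76% of that stretch the energy is 47.0 kcal/mol, with C3-C9 at 1.80 Å (bond order 0.62), O7-H2 at 1.05 Å (0.61), N2-H2 at 1.52 Å (0.27).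

Where does the transition state lie? The calculation gives that the transition state comes at 70% of the stretch of the path in which the bonds change. On its position: the blind forecast that the transition state would be late holds: judged by how far the bond changes have come, the transition state is late.

How do the two bonds to H2 relate? According to the calculation, along the path N2-H2 and O7-H2 change together. On the sequence of ring closure and hydrogen shift: the blind forecast that C3-C9 would change before N2-H2 along the path stays open: the calculation does not settle it. On the shape of the path: the forecast that the path would run in two stages does not hold: the path has a single stage.

How high is the climb? The calculation gives a 47.1 kcal/mol barrier in electronic energy above the minimum at the reactant end of the path at B3LYP-D3(BJ)/def2-SVP in the gas phase. On the same geometries it gives a 45.4 kcal/mol barrier in electronic energy above the minimum at the reactant end of the path at ωB97M-V/def2-TZVP//B3LYP-D3(BJ)/def2-SVP in the gas phase. On the height: the blind forecast of 45.0 kcal/mol for the barrier in electronic energy above the minimum at the reactant end of the path at B3LYP-D3(BJ)/def2-SVP in the gas phase lies 2.1 kcal/mol under the calculated value.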